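How high is the barrier for this ring to get out of its chair? Here is the molecule: `c1c(c(ccc1/C=C/C(=O)[NH:15][C@@H:3]1[C@H:14]([C@@H:5]([C@@H:12]([CH2:10][OH:7])[O:6][C@H:2]1[O:9]C)[OH:13])[OH:8])Cl)Cl` The moving part is the ring C2-C3-C14-C5-C12-O6, closed through the oxygen O6. No bond forms or breaks: this is a tetrahydropyran ring moving out of its chair. Going round, C2 carries the methoxy oxygen O9, C3 carries N15 with its dichlorophenyl acrylamide tail, C14 and C5 carry the hydroxyl oxygens O8 and O13, and C12 carries the arm C10 ending in the hydroxyl oxygen O7. Behind coordinates and energies stands OrbMol v2, a neural network potential. O9 on C2 is axial, N15 on C3 is axial, O8 on C14 is axial, O13 on C5 is axial and C10 on C12 is axial in the starting chair.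

The forecaster saw a packed chair, with O9, O8 and the C10 arm pressing on each other across one face and the amide on N15 sharing the other face with the hydroxyl on O13. Reaching a twist-boat normally costs a fair amount, but relieving these contacts looked likely to pay back much of that bill. Some stabilisation had to go, since O9 sat beside ring oxygen O6 in the best arrangement for donation into the carbon-oxygen bond, and twisting weakened it. The hydroxyl on O8 might reach O9 or O7 and deepen the start a little, though the twist-boat could form new links to the amide carbonyl. The dichlorophenyl tail looked like a passenger, only swinging along around N15. The forecaster therefore pictured a fairly low barrier at a passage with eclipsed ring bonds, and a twist-boat ending slightly below the start, with relief of crowding just outweighing the lost stabilisation.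

The potential was fitted to ωB97M-V in def2-TZVPD. The two minima are a chair and a twist-boat. Barriers start from the starting form, in gas-phase electronic energy. The ring climbs over a 9.2 kcal/mol barrier. The path started from a single starting conformer. The second minimum sits 2.3 kcal/mol above the first. That leaves a return barrier of 6.9 kcal/mol. At the transition state the ring's puckering amplitude comes to 0.52 Å; it is 0.46 Å in the chair and 0.74 Å in the twist-boat.

Note to self: H7 sits on O7 and H8 sits on O8. The contact H7···O9 reads 3.1 Å in the transition structure, against 1.8 Å in the chair and 4.0 Å in the twist-boat. H8···O9 comes to 3.1 Å at the saddle, against 2.9 Å in the chair and 2.1 Å in the twist-boat. At the transition state the distance H8···O7 reads 2.0 Å; it is 1.8 Å in the chair and 3.9 Å in the twist-boat. A turn about C5-O13 comes with the motion, and a turn about C14-O8 comes with the motion.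

Now the verdicts: the guess of 5.0 kcal/mol for the barrier turned out 4.2 kcal/mol too low. The guess for the end minus the start, -1.5 kcal/mol, lay 3.8 kcal/mol too low. A chair with an axial group need not be the lower of the ring's two chairs. This is the first leg of a ring inversion; the way on to the other chair was not computed.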